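What exactly changes between the two sides of this step, atom by atom?

Start with the groups in the drawing, `CC(=O)[C:7]#[N+:1][O-:6].N#C/[CH:8]=[CH:5]/C(F)(F)F>>CC(=O)[C:7]1=[N:1][O:6][C@H:5](C(F)(F)F)[C@H:8]1C#N`: an acetyl group sits on C7, a cyano group on C8 and a trifluoromethyl group on C5. The step drawn here, read from left to right, is a 1,3-dipolar cycloaddition of a nitrile oxide to an alkene.

One molecule on the left holds a chain of three reacting atoms: C7 is triple-bonded to N1, N1 bears a formal positive charge, and O6, bonded to N1, bears a formal negative charge. The other molecule has a double bond between C8 and C5. Each of these two carbons holds one hydrogen, and the cyano and trifluoromethyl groups stand trans across that double bond. On the right stands one neutral molecule with a ring of five atoms, in the sequence C7, N1, O6, C5, C8. The new bonds are C7-C8 and O6-C5, and these two close the ring. C8-C5 drops to a single bond. C7-N1, triple on the left, is the double bond of the ring on the right. Between no pair of atoms is a bond lost altogether. C5 now carries O6, the trifluoromethyl group and its hydrogen, while C8 carries C7, the cyano group and its hydrogen, and both are drawn as stereocentres.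

The comparison is of electronic energies in the gas phase; one set of geometries, optimised at B3LYP-D3(BJ)/def2-SVP, serves both levels; each reaction energy is taken between the separate, relaxed molecules of the two sides. For this step the calculation gives a reaction energy of -34.6 kcal/mol at B3LYP/def2-SVP and of -41.7 kcal/mol at B3LYP-D3(BJ)/def2-SVP; that is a shift of -7.1 kcal/mol. Among the 1,539 steps counted for this class, the median shift is -7.3 kcal/mol, with eight of ten between -8.8 kcal/mol and -5.9 kcal/mol; this step, one of those counted, lies inside that span. For a further step of this class, the class's rule gives that step's reaction energy at B3LYP-D3(BJ)/def2-SVP as the one at B3LYP/def2-SVP less 7.3 kcal/mol, give or take 1.5 kcal/mol, that span's farthest reach from its median; what the margin covers is the shift's spread among the counted steps, not the error of either level. For this step the rule yields -34.6 kcal/mol less 7.3 kcal/mol, that is -41.9 kcal/mol; the calculation at B3LYP-D3(BJ)/def2-SVP has -41.7 kcal/mol, 0.2 kcal/mol away, inside the margin. For steps of this kind the more reliable ωB97M-V/def2-TZVP puts the reaction energy about 7 kcal/mol lower than B3LYP-D3(BJ)/def2-SVP does, which would make it about -49 kcal/mol for this step.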